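Notes to self on this step: `O=c1o[cH:8][c:5](C(F)(F)F)[cH:6][cH:9]1.c1csc([C:4]#[CH:2])c1>>O=C1O[C@@H:8]2[C:5](C(F)(F)F)=[CH:6][C@H:9]1[CH:2]=[C:4]2c1cccs1`.

On seeing the structures the forecaster reasoned that the trifluoromethyl group on C5 and the lactone carbonyl would drain the ring of electrons. It reasoned that the thienyl group would feed electron density into the triple bond.

The step drawn here, read from left to right, is a Diels-Alder reaction of a 2-pyrone with an alkyne.

Here Partner A is `O=c1[cH:9][cH:6][c:5](C(F)(F)F)[cH:8]o1`, which bears C5, C6, C8 and C9, and partner B is `[CH:2]#[C:4]c1cccs1`, which bears C2 and C4.

Reading the drawing: two bonds form, C9-C2 and C8-C4. C9 is bonded to the lactone carbonyl carbon, and C8 is bonded to the ring oxygen. The thienyl group stands on C4, and C2 is the terminal carbon. C2-C4 is a double bond in the drawn product, as is C6-C5.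

The forecaster expected partner A to be the electron-poor one. It reasoned that C2 would be the more nucleophilic end, since charge left on C4 should be stabilized by the thienyl ring. The forecaster mistakenly judged C9 to be the terminus best able to accept early bonding from a nucleophilic carbon, though the more electrophilic terminus of this 2-pyrone is C8. It expected C9-C2 to be clearly shorter at the transition state. The forecaster expected C8-C4 to be noticeably longer, joining the substituted alkyne carbon to the oxygen-bearing terminus.

For the barrier, the forecaster reasoned that the ring would have to give up its delocalization. It argued that an alkyne would be a poorer partner than an alkene, with the new double bond sitting in a bicyclic frame. It expected the two ring substituents to supply a reasonable electronic match. The forecaster judged that the pre-reaction complex would add some stabilization to overcome. The forecaster pictured both forming bonds still long at the transition state and the ring only partly pyramidalized. It concluded that the transition state would be central.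

Now the calculated path. The path runs in one stage.

The saddle point has C9-C2 measuring 2.17 Å at the transition state. The forecast of 2.15 Å for C9-C2 is 0.02 Å shorter than the calculated value and counts as a hit.

The other forming bond comes in with C8-C4 measuring 2.29 Å. For that distance, the forecast of 2.45 Å for C8-C4 is 0.16 Å longer than the calculated value.

For scale, the bicyclic frame has C9-C2 measuring 1.52 Å at the product end of the path and C8-C4 measuring 1.53 Å.

How far along are the two bonds? The bond orders are of Wiberg's kind, in the IAO basis and the charges are IAO charges, at B3LYP-D3(BJ)/def2-SVP. The optimised saddle point carries a bond order of 0.36 for C9-C2 at the transition state and a bond order of 0.30 for C8-C4. The alkyne link stands at a bond order of 2.35 for C2-C4. Around the ring I note a bond order of 1.39 for C6-C5, a bond order of 1.39 for C9-C6 and a bond order of 1.37 for C5-C8.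

C9-C2 has made 37% of its change in bond order, and C8-C4 has made 31% of its change in bond order. The two forming bonds have made 34% of their change in bond order on average. On the look of the saddle point, the blind forecast that the transition state would be central does not hold: the saddle point is early.

Now the energies. Barriers are counted from the complex of the two partners; unless something else is named they are given in electronic energy, in the gas phase, at PBE0-D3(BJ)/def2-SVP//B3LYP-D3(BJ)/def2-SVP.

Between the two ends of the path the calculation gives a -41.0 kcal/mol reaction energy in electronic energy between the minima at the two ends of the path at PBE0-D3(BJ)/def2-SVP//B3LYP-D3(BJ)/def2-SVP in the gas phase.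

Deforming the two molecules has a price: the electronic distortion energy of partner B at B3LYP-D3(BJ)/def2-SVP in the gas phase, 14.7 kcal/mol, is smaller than that of partner A, 19.4 kcal/mol. Against that price stands an electronic interaction energy of -16.5 kcal/mol between the two distorted partners at the transition state at B3LYP-D3(BJ)/def2-SVP in the gas phase.

One figure for the climb is a barrier in electronic energy above the separated molecules at B3LYP-D3(BJ)/def2-SVP in the gas phase that comes to 17.5 kcal/mol.

The figure to keep for this step is a barrier in electronic energy above the complex of the two partners at PBE0-D3(BJ)/def2-SVP//B3LYP-D3(BJ)/def2-SVP in the gas phase that comes to 24.0 kcal/mol. The blind forecast of 23.0 kcal/mol for the barrier in electronic energy above the complex of the two partners at PBE0-D3(BJ)/def2-SVP//B3LYP-D3(BJ)/def2-SVP in the gas phase lies 1.0 kcal/mol under the calculated value and counts as a hit.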